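The first thought on seeing the structures goes to a tertiary amine nitrogen and the bromine at the end of its own chain: `C1(O)C(c2c(C(=O)C=1[C@@H]([N:3](CCC[CH2:7][Br:5])Cc1occc1)c1c(cccc1)O)cccc2)=O>>c1ccoc1C[N+:3]1([C@@H](c2ccccc2O)C2C(=O)c3ccccc3C(C=2O)=O)CCC[CH2:7]1.[Br-:5]`. The drawing shows a ring closure in which an amine drives out bromide from its own chain. N3-C7 forms and C7-Br5 breaks. The product carries a five-membered ring around a positively charged nitrogen, and bromide stands apart as an anion.

The forecaster reasoned that N3 would attack C7 from the backside and expel bromide. It reasoned that two neutral groups would become an ion pair, and that this would push the barrier up. The forecaster argued that the tether should ease the attack. The forecaster judged N3 a poor nucleophile, since it should be shielded by the substituted benzylic carbon and drained by the furylmethyl group. The forecaster also expected a phenol or quinone hydroxyl group to bind the nitrogen lone pair in the reactant, and that contact would have to be given up before attack. The same acidic hydroxyl groups could reach the departing bromide, and that contact might lower the barrier considerably. The forecaster concluded that the balance of these effects should fix the barrier. The forecaster expected C7-Br5 to stretch considerably at the transition state, since nothing around the departing bromide would shelter it. The forecaster expected the forming N3-C7 bond to be fairly short, as in a late, product-like transition state.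

The neural network potential OrbMol v2 yielded both energies and geometries. The scale is gas-phase electronic energy, from the minimum at the start of the path, unless said otherwise. The step as a whole has a reaction energy of 5.7 kcal/mol from the first minimum to the last, with the products together as an ion pair. For the ring closure the computation returns a barrier of 28.2 kcal/mol. The blind guess of 24.0 kcal/mol for the barrier lay 4.2 kcal/mol too low. The barrier rests on a single starting conformer.

Next come the two changing bonds. The bond orders are Wiberg's, by GFN2-xTB. The optimised saddle point has a bond order of 0.34 for N3-C7 at the saddle and a bond order of 0.51 for C7-Br5. The carbon-bromine bond appears with a C7-Br5 separation of 1.96 Å at the reactant end of the path and C7-Br5 at 2.51 Å in the transition state. The forecast of 2.52 Å for C7-Br5 ended up 0.01 Å too long. The new ring carries N3-C7 at 1.53 Å at the product end of the path, and the computed saddle point shows N3-C7 at 2.07 Å at the transition state. The guess of 2.05 Å for N3-C7 ended up 0.02 Å too short. The potential was fitted to ωB97M-V/def2-TZVPD. The reaction energy is uphill only because nothing solvates the ions in the gas phase: in a polar solvent such a ring closure runs downhill, to the ammonium salt.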